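In `[H]/N=C(/N)N/N=C/c1n2cc(Cl)sc2n[c:4]1[Cl:2].Fc1cc[c:7]([O-:6])cc1>>[H]/N=C(/N)N/N=C/c1n2cc(Cl)sc2n[c:4]1[O:6][c:7]1ccc(F)cc1.[Cl-:2]`, C4 carries Cl2 and sits between a ring nitrogen and the ring carbon that bears the side chain. The atoms of that side chain nearest the ring form a carbon-nitrogen double bond. A second chlorine sits on the other ring of the fused system. In the other reactant, O6 carries the negative charge and is bonded to C7 of a benzene ring, with fluorine on the opposite ring carbon.

Which bonds have to change? C4-O6 is the new bond and C4-Cl2 breaks. Cl2 leaves as chloride. What happens here is an attack of an anion on a halogen-bearing aromatic carbon.

What should one expect from these structures? The forecaster reasoned that the bridgehead nitrogen and the sulfur would donate into the fused system, which would make it a poor acceptor. It expected the main help to come from the carbon-nitrogen double bond of the side chain, and it judged that help too modest to give a deep addition intermediate. The forecaster concluded that one transition state should carry the step, with the oxygen largely bonded to C4 and C4-Cl2 stretched but unbroken. A bare phenoxide should also bind strongly to the nitrogen-hydrogen groups of the side chain. The forecaster inferred that giving up much of this binding would add to the barrier.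

What do the two bonds look like at the saddle point? The calculation finds C4-Cl2 of length 1.72 Å at the start of the path. The saddle point shows 1.76 Å for C4-O6 and 1.78 Å for C4-Cl2 in the transition state. Beside these stands a C4-O6 distance of 1.36 Å in the path's last minimum. The blind forecast of 1.82 Å for C4-O6 in the transition state came out 0.06 Å too long. The forecast of 2.05 Å for C4-Cl2 came out 0.27 Å too long.

How much bonding do these distances carry? Charges and Wiberg bond orders were taken from GFN2-xTB. The reacting atoms show C4-O6 with a bond order of 0.50 at the saddle and C4-Cl2 with a bond order of 0.91, alongside C7-O6 with a bond order of 1.18.

Which of the two reactants gives electrons? The 4-fluorophenoxide has given up charge at the saddle point, and the substrate has taken up charge at the transition state.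

How high is the barrier? A neural network potential named OrbMol v2 gave both energies and geometries. Gas-phase electronic energy is meant, measured from the complex of both partners, unless noted. The climb comes out as a barrier of 24.5 kcal/mol. The blind guess of 24.0 kcal/mol for the barrier ended up 0.5 kcal/mol too low. The path was followed from one initial conformer.

And what of the products? The step closes with a -28.9 kcal/mol reaction energy from one end of the path to the other, where the products stay together as one complex. The potential stands in for ωB97M-V with def2-TZVPD. A fit to DFT on related steps lowered the energy of the saddle point by three tenths of a kcal/mol.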